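The bonds that change in this case carry their atom labels in the reaction as drawn: `[CH:6]#[N+:7][S-:3].C1C[CH:5]=[C:9](C2OCCO2)C1>>C1C[C@@H:5]2[CH:6]=[N:7][S:3][C@:9]2(C2OCCO2)C1`.

As drawn, from left to right, this step is a 1,3-dipolar cycloaddition of a nitrile sulfide to an alkene.

The nitrile sulfide `[CH:6]#[N+:7][S-:3]` is a chain of three heavy atoms. C6 stands at one end and carries one hydrogen beside its triple bond to N7. N7 bears the formal positive charge, and S3, at the other end, bears the formal negative charge. No further substituent stands on this chain. The alkene `[CH:5]1=[C:9](C2OCCO2)CCC1` is a cyclopentene: five ring carbons, with the double bond C5-C9 inside the ring and three methylene groups making up the rest. C5 bears one hydrogen. C9 bears no hydrogen; its substituent is a second five-membered ring, of three carbons and two oxygens, attached through the carbon that stands between the two oxygens. This cyclic acetal has no bond on the list of changes.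

Two bonds form: C6-C5 joins the carbon end of the chain to the hydrogen-bearing alkene carbon, and S3-C9 joins the sulfur end to the substituted alkene carbon. C5-C9 drops to a single bond. C6-N7, a triple bond in the reactant, is a double bond in the product, and both formal charges are gone. The product `[CH:6]1=[N:7][S:3][C@:9]2(C3OCCO3)CCC[C@H:5]12` holds a new five-membered ring of C5, C6, N7, S3 and C9, fused to the carbocycle through C5-C9. C9 now bears sulfur and the acetal substituent on a carbon with four ring or substituent bonds; C5 keeps its hydrogen, and both atoms are drawn as stereocentres.

Both barriers count from the separated molecules, at B3LYP-D3(BJ)/def2-SVP in the gas phase, with geometries and harmonic frequencies of that level; in this class two molecules meet at the saddle point. Vibrations keep half a quantum each even at absolute zero: the zero-point energy; its change on the way to the saddle point goes into the barrier. A correction of +1.1 kcal/mol leads from 3.2 kcal/mol in electronic energy to 4.3 kcal/mol with zero-point energy. Four in five of 491 counted reactions of the class show a correction from +0.7 kcal/mol to +1.3 kcal/mol, median +1.0 kcal/mol. What to try on a further reaction of the class: add 1.0 kcal/mol, allow a margin of 0.3 kcal/mol; at least four cases in five stayed inside that. This reaction's own sum, 4.2 kcal/mol, misses the computed 4.3 kcal/mol by 0.1 kcal/mol: inside the margin.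

How often such an estimate holds was counted on some computed cases of the class; for further cases it may hold less often.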